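Start with what sits on the reacting atoms. In `CO[c:9]1o[cH:1][cH:3][cH:5]1` a methoxy group stands on C9, a ring carbon bonded to the ring oxygen. C1, on the other side of that oxygen, carries a hydrogen. In `c1coc(C[CH:6]=[O:2])c1` C6 is the aldehyde carbon, double-bonded to O2 and joined through a methylene group to a second furan ring.

The whole step is drawn as `CO[c:9]1o[cH:1][cH:3][cH:5]1.c1coc(C[CH:6]=[O:2])c1>>CO[C@:9]12O[C@H:1]([CH:3]=[CH:5]1)[O:2][C@@H:6]2Cc1ccco1`. The step drawn here, read from left to right, is a hetero-Diels-Alder reaction of a diene with a heterodienophile. Two bonds form, C9-C6 and C1-O2. C6-O2 drops to a single bond, C9-C5 and C3-C1 drop to single bonds, and C5-C3 rises to a double bond. C9 ends up bonded to two oxygens.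

The forecaster reasoned that the methoxy group would make the ring electron-rich and C1 its most nucleophilic carbon. It expected that to pair C1 with the electrophilic carbonyl carbon. The bonds as drawn pair C1 with O2 and C9 with C6. The forecaster reasoned that this polarization would work against bond formation. It expected a barrier above that of a simple furan adding to an alkene. The forecaster reasoned that the strong carbonyl pi bond would go for two sigma bonds, at the price of the furan ring's stabilization. The new ketal carbon at C9 and acetal carbon at C1 should repay part of that price. It expected a mildly downhill reaction in electronic energy.

What follows is electronic energy at ωB97M-V/def2-TZVP on geometries from B3LYP-D3(BJ)/def2-SVP in the gas phase, with each barrier counted from the separated molecules, wherever nothing else is named. The calculation finds a barrier that comes to 22.7 kcal/mol above the separated molecules, in electronic energy at ωB97M-V/def2-TZVP//B3LYP-D3(BJ)/def2-SVP in the gas phase. As for the height of that saddle point, the blind forecast of 29.0 kcal/mol for the barrier in electronic energy above the separated molecules at ωB97M-V/def2-TZVP//B3LYP-D3(BJ)/def2-SVP in the gas phase turned out 6.3 kcal/mol too high.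

Zero-point motion is the first correction, and with it the calculation has a barrier that comes to 24.3 kcal/mol above the separated molecules, in electronic energy with zero-point energy at ωB97M-V/def2-TZVP//B3LYP-D3(BJ)/def2-SVP in the gas phase. At B3LYP-D3(BJ)/def2-SVP in the gas phase, electronic energy with zero-point energy in place of electronic energy raises the barrier, counted from the separated molecules, by 1.6 kcal/mol.

Enthalpy is the next kind of energy. The enthalpy of activation is the heat that must go in to bring the separated molecules to the saddle point at constant pressure, with zero-point and thermal motion counted in. On that footing the saddle point stands at a barrier that comes to 23.4 kcal/mol above the separated molecules, in enthalpy at ωB97M-V/def2-TZVP//B3LYP-D3(BJ)/def2-SVP in the gas phase. At B3LYP-D3(BJ)/def2-SVP in the gas phase, enthalpy in place of electronic energy moves the barrier, counted from the separated molecules, by 0.7 kcal/mol: the two values count as about the same.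

Free energy comes after that, with a barrier that comes to 38.4 kcal/mol above the separated molecules, in free energy (harmonic, 1 atm) at ωB97M-V/def2-TZVP//B3LYP-D3(BJ)/def2-SVP in the gas phase. At B3LYP-D3(BJ)/def2-SVP in the gas phase, free energy (harmonic, 1 atm) in place of electronic energy raises the barrier, counted from the separated molecules, by 15.7 kcal/mol. The treatment of the low modes is the next choice, and it brings a barrier that comes to 38.8 kcal/mol above the separated molecules, in free energy (low modes after Grimme, 1 atm) at ωB97M-V/def2-TZVP//B3LYP-D3(BJ)/def2-SVP in the gas phase. The standard state is the last choice, with a barrier that comes to 36.5 kcal/mol above the separated molecules, in free energy (harmonic, 1 M) at ωB97M-V/def2-TZVP//B3LYP-D3(BJ)/def2-SVP in the gas phase. Applying both choices, the calculation has a barrier that comes to 36.9 kcal/mol above the separated molecules, in free energy (low modes after Grimme, 1 M) at ωB97M-V/def2-TZVP//B3LYP-D3(BJ)/def2-SVP in the gas phase.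

The step leads to a reaction energy that comes to -3.5 kcal/mol between the separate, relaxed molecules of the two sides, in electronic energy at ωB97M-V/def2-TZVP//B3LYP-D3(BJ)/def2-SVP in the gas phase. The blind forecast of -6.0 kcal/mol for the reaction energy in electronic energy between the separate, relaxed molecules of the two sides at ωB97M-V/def2-TZVP//B3LYP-D3(BJ)/def2-SVP in the gas phase turned out 2.5 kcal/mol too low. The path itself gives a reaction energy that comes to 1.4 kcal/mol between the minima at the two ends of the path, in electronic energy at ωB97M-V/def2-TZVP//B3LYP-D3(BJ)/def2-SVP in the gas phase. The geometry method gives a reaction energy that comes to 7.9 kcal/mol between the minima at the two ends of the path, in electronic energy at B3LYP-D3(BJ)/def2-SVP in the gas phase.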